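What the forecaster could see were the structures, the bonds that change, the level and the medium. No number of the calculation lay before it. The reaction as drawn is `Fc1c(F)c(F)c([N:1]=[N+:8]=[N-:2])c(F)c1F.O=[N+]([O-])[CH:7]=[CH2:3]>>O=[N+]([O-])[C@H:7]1[N:1](c2c(F)c(F)c(F)c(F)c2F)[N:8]=[N:2][CH2:3]1`. The step drawn here, read from left to right, is a 1,3-dipolar cycloaddition of an azide to an alkene. Partner A is `[N-:2]=[N+:8]=[N:1]c1c(F)c(F)c(F)c(F)c1F`, which bears N1, N2 and N8, and partner B is `[CH2:3]=[CH:7][N+](=O)[O-]`, which bears C3 and C7.

In partner A, N1 carries the pentafluorophenyl ring, N2 is the terminal nitrogen and N8 stands between them with the formal positive charge, while N2 has the formal negative one. In partner B, C7 carries the nitro group and C3 is the methylene end of the alkene. Two bonds form, N1-C7 and N2-C3, and a ring of five atoms closes, made up of N1, N8, N2, C3 and C7. In the drawn product C7-C3 drops to a single bond and N1-N8 drops to a single bond, and N8 stays doubly bonded to N2.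

The forecaster reasoned that the nitro group pulled density out of the alkene and that C3 became the electrophilic site. It mistook N2 for the more nucleophilic end, which in an azide is the substituted nitrogen, N1. The pentafluorophenyl group was wrongly thought to make N1 the more electrophilic end, which is in fact the terminal nitrogen, N2. The forecaster concluded that the main orbital interaction would be N2 reaching toward C3. It expected N1-C7 to be the longer of the two forming bonds at the transition state because C7 would be slower to engage. The forecaster pictured one definite length for each of them.

For the barrier, the forecaster reasoned that the linear azide must bend at a cost in energy. It expected the nitro group to narrow the gap to the filled orbital of the azide. It expected the pentafluorophenyl group to lower the empty orbital of the azide. Both partners should be electron poor, so the forecaster expected these gains to stay limited. The forecaster inferred one value for the barrier from this balance.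

The forecaster reasoned that trading pi bonds for sigma bonds would make the reaction strongly exothermic. The transition state should therefore not be late. The forecaster judged it central from the lengths it pictured.

The energies of the calculation come next: unless the sentence names something else, read every energy as electronic energy with zero-point energy at ωB97M-V/def2-TZVP on geometries from B3LYP-D3(BJ)/def2-SVP in the gas phase and every barrier as measured from the separated molecules. For the separate partners, the gap from the HOMO of partner A to the LUMO of partner B at B3LYP-D3(BJ)/def2-SVP, 4.3 eV, is smaller than the gap from the HOMO of partner B to the LUMO of partner A at B3LYP-D3(BJ)/def2-SVP, 6.4 eV. The overall step comes with a -28.3 kcal/mol reaction energy between the separate, relaxed molecules of the two sides, in electronic energy with zero-point energy at ωB97M-V/def2-TZVP//B3LYP-D3(BJ)/def2-SVP in the gas phase. How high is the saddle point on the way to the ring? Keeping the structures of the saddle point and of the minima on both sides as B3LYP-D3(BJ)/def2-SVP gave them, the barrier in electronic energy with zero-point energy above the separated molecules in the gas phase is 10.0 kcal/mol at B3LYP-D3(BJ)/def2-SVP, 17.2 kcal/mol at B3LYP/6-31G(d), 14.5 kcal/mol at M06-2X/6-311+G(d,p), 12.8 kcal/mol at M06-2X/6-31G(d) and 16.4 kcal/mol at ωB97M-V/def2-TZVP. The blind forecast of 15.0 kcal/mol for the barrier in electronic energy with zero-point energy above the separated molecules at ωB97M-V/def2-TZVP//B3LYP-D3(BJ)/def2-SVP in the gas phase turned out 1.4 kcal/mol too low, which counts as a hit.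

What do the new bonds look like at that saddle point? The bond at C7 ends at an N1-C7 distance of 1.42 Å at the product end of the path, and the optimised structure has an N1-C7 distance of 2.17 Å at the transition state. The forecast of 2.40 Å for N1-C7 turned out 0.23 Å too long. The bond at C3 ends at an N2-C3 distance of 1.48 Å at the product end of the path, and the same structure has an N2-C3 distance of 1.99 Å at the transition state. The forecast of 2.10 Å for N2-C3 turned out 0.11 Å too long, which counts as a hit.

How far have the electrons moved at this point? By bond order is meant the Wiberg bond order in the IAO basis, by charge the IAO charge, at B3LYP-D3(BJ)/def2-SVP. The two new links carry an N1-C7 bond order of 0.30 at the transition state and an N2-C3 bond order of 0.46. Within the azide and the alkene, the structure shows an N1-N8 bond order of 1.37, a C7-C3 bond order of 1.46 and an N2-N8 bond order of 2.09. Between the partners, partner A has given up 0.03 e of charge at the transition state, and partner B has taken up 0.03 e of charge at the transition state. The path has a single stage. N1-C7 has covered 29% of the way to its product bond order at the transition state, and N2-C3 has covered 45% of the way to its product bond order. The two forming bonds have made 37% of their change in bond order on average, with a synchronicity of 0.78 at the transition state. The blind forecast that the transition state would be central does not hold: this is an early transition state.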